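Student: What happens, bond by bond, when these two molecules meet?

Tutor: Start with the drawing: `Fc1ccccc1[C:1]#[CH:8].C1CO[BH:6]O1>>Fc1ccccc1[C:1](=[CH2:8])[B:6]1OCCO1`. C1 carries the fluorinated benzene ring, with the fluorine on the ring carbon next to the one bonded to C1. C8 is the end carbon of the triple bond and bears one hydrogen. B6 is bonded to two ring oxygens and carries H6. Partner A is `[CH:8]#[C:1]c1ccccc1F`, which bears C1 and C8, and partner B is `[BH:6]1OCCO1`, which bears B6 and H6. The step drawn here, read from left to right, is a hydroboration of an alkyne by a free monomeric borane, boron and hydrogen adding to one side over four centres.

Reading across the arrow, C1-B6 forms, C8-H6 forms and B6-H6 breaks, and the triple bond between C1 and C8 ends up a double bond. Does the path pass through an intermediate, or do all these bonds change in one go? Along the path the bonds change in one stage.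

Now look at the saddle point. The optimised structure has 1.78 Å for C1-B6 and 1.67 Å for C8-H6 and 1.27 Å for B6-H6 at the transition state. The finished bonds have C1-B6 measuring 1.56 Å at the product end of the path and C8-H6 measuring 1.09 Å, and the reactant side has B6-H6 measuring 1.20 Å at the reactant end of the path.

How far has each bond come? Bond orders are Wiberg bond orders in the IAO basis and charges are IAO charges, at B3LYP-D3(BJ)/def2-SVP. Of the two new bonds, at the transition state, C1-B6 is further along than C8-H6: the bond order of C1-B6 at the transition state, 0.50, is larger than that of C8-H6, 0.18. In terms of progress, C1-B6 stands at 51% of its change in bond order at the transition state, C8-H6 stands at 19% of its change in bond order and B6-H6 stands at 33% of its change in bond order.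

Where between reactant and product does this structure lie? The three forming and breaking bonds have made 34% of their change in bond order on average, and this is an early transition state.

Which partner gives electrons on the way there? Partner A has given up 0.19 e of charge at the transition state.

How high is the climb? Unless something else is named, barriers are counted from the complex of the two partners and given in enthalpy, in the gas phase, at ωB97M-V/def2-TZVP//B3LYP-D3(BJ)/def2-SVP. The calculation finds a barrier of 37.5 kcal/mol above the complex of the two partners, in enthalpy at ωB97M-V/def2-TZVP//B3LYP-D3(BJ)/def2-SVP in the gas phase.

What does it cost to bend each partner into shape? The electronic distortion energy of partner B at B3LYP-D3(BJ)/def2-SVP in the gas phase, 28.8 kcal/mol, is larger than that of partner A, 7.5 kcal/mol.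

And where does the step end? It comes out with a reaction energy of -40.1 kcal/mol between the minima at the two ends of the path, in enthalpy at ωB97M-V/def2-TZVP//B3LYP-D3(BJ)/def2-SVP in the gas phase.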